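How high is the barrier in this step? Begin with the drawing and leave the figure for later.

`[Pd:5]([Br:4])(<-[P:6](C1CCCCC1)(c1ccccc1-c1c(OC)cccc1OC)C1CCCCC1)[CH2:1][CH2:3]c1ccccc1CN1[C@H](C(NO)=O)CCC1=O>>[PdH:5]<-1(<-[P:6](c2ccccc2-c2c(cccc2OC)OC)(C2CCCCC2)C2CCCCC2)([Br:4])<-[CH2:1]=[CH:3]1c1ccccc1CN1[C@@H](CCC1=O)C(=O)NO`

The step is the loss of a beta hydrogen from a palladium alkyl to the metal. Every figure below has one origin. The source of both energies and geometries is the neural network potential OrbMol v2. Now read the picture from the metal outward. What sits on the metal? In the starting complex Pd5 holds a dimethoxybiphenylyl dicyclohexylphosphine and bromide. A third bond runs from Pd5 to C1, a methylene carbon, and C1 is joined to C3, which carries H3 and a benzene ring. Follow that ring one position along and you meet a second methylene, attached to the nitrogen of a five-membered lactam. The ring carbon beside that nitrogen is a stereocentre and holds a hydroxamic acid group. Which atoms take part in the step? As drawn, Pd5-H3 forms, and C3-H3 breaks; C3 joins Pd5 as part of the bound alkene.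

What does the drawing leave open? Is anything held at the start beyond the bonds you see? At the start H3 and C3 are held by Pd5 in an agostic contact that is not drawn. And how do the groups stand around the metal? On Pd5, C1 lies opposite P6 at the start and the former H3 opposite Br4 at the end, and no rearranged form was calculated.

Now walk along the path. What happens to the hydrogen? In the reactant form C3-H3 is 1.21 Å, at the saddle point 1.62 Å, and Pd5-H3 is 1.56 Å in the transition state and 1.54 Å in the product form. And the carbons? Pd5-C3 passes from 2.30 Å in the reactant form to 2.26 Å at the saddle, and Pd5-C1 runs from 2.01 Å through 2.13 Å at the transition state to 2.34 Å. At the transition state C1-C3 comes to 1.40 Å; it is 1.48 Å in the reactant form and 1.36 Å in the product form. What of the other atoms on the metal? Pd5-P6 goes from 2.39 Å in the reactant form to 2.32 Å in the transition structure and to 2.25 Å in the product form, and Pd5-Br4 goes from 2.46 Å through 2.51 Å in the transition structure to 2.56 Å.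

Before the energies, one note on their level. OrbMol v2 approximates ωB97M-V/def2-TZVPD; a small network trained at that level on similar steps corrected its electronic energies. Here the opening question returns. Gas-phase electronic energy is meant, measured from the starting form. From there the step costs you a climb of 1.4 kcal/mol to the saddle point. The barrier belongs to a single initial conformer. Where does the walk end? The second minimum sits 4.8 kcal/mol below the first. What do you keep in mind about these figures? One barrier of the step, forward or back, lies near the method's error. Zero-point energy is missing from the electronic energies, and a hydrogen moves in this step.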